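How do I read this step from its structures alone?

Take the drawing as it stands: `C=CC[N+:8](=[CH2:2])[O-:3].[CH:1]#[CH:7]>>C=CC[N:8]1[CH2:2][CH:1]=[CH:7][O:3]1`. As drawn, from left to right, this step is a 1,3-dipolar cycloaddition of a nitrone to an alkyne.

On the left stands `C=CC[N+:8](=[CH2:2])[O-:3]`, whose N8 bears an allyl group and carries the formal positive charge. N8 has a double bond to C2, a methylene carbon, and a single bond to O3, which carries the formal negative charge. Beside it stands `[CH:1]#[CH:7]`, ethyne, with a triple bond between C1 and C7 and one hydrogen on each of those carbons. On the right stands one neutral molecule, `C=CC[N:8]1[CH2:2][CH:1]=[CH:7][O:3]1`, with a five-membered ring of N8, C2, C1, C7 and O3. Two bonds are new there: C2-C1 forms and O3-C7 forms. No bond breaks as drawn. C2-N8 drops to a single bond. C1-C7 is a double bond on this side. The formal charges on N8 and O3 are gone.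

The energies are electronic, in the gas phase; each reaction energy is taken between the separate, relaxed molecules of the two sides; one set of geometries, optimised at B3LYP-D3(BJ)/def2-SVP, serves both levels. This step's reaction energy is -47.8 kcal/mol at B3LYP/def2-SVP and -52.2 kcal/mol at B3LYP-D3(BJ)/def2-SVP: a shift of -4.4 kcal/mol. In this class, with 416 steps counted, the median shift is -6.9 kcal/mol and eight of ten fall between -8.7 kcal/mol and -5.4 kcal/mol; this step, one of those counted, lies over that span. For a further step of this class, the estimate of the reaction energy at B3LYP-D3(BJ)/def2-SVP is the value at B3LYP/def2-SVP less 6.9 kcal/mol, allowing 1.8 kcal/mol, as far as that span reaches from the median; the margin tells how well the one level can stand in for the other in this class, not how accurate either is. For this step the rule yields -47.8 kcal/mol less 6.9 kcal/mol, that is -54.7 kcal/mol; the value computed at B3LYP-D3(BJ)/def2-SVP is -52.2 kcal/mol, a gap of 2.5 kcal/mol, outside the margin.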